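`CC[CH:7]=[N+:6]=[N-:8].C[C:5]#[C:2]c1ncco1`

Two bonds have to be made, C7-C5 and N8-C2, and the reaction as drawn is `CC[CH:7]=[N+:6]=[N-:8].C[C:5]#[C:2]c1ncco1>>CC[C@H:7]1[N:6]=[N:8][C:2](c2ncco2)=[C:5]1C`. No bond is broken outright: C7-N6 drops to a single bond, and C5-C2 goes from triple to double. Every atom of the two starting molecules ends up in the one product. In the diazo compound, C7 carries the ethyl group and one hydrogen and is joined to the central nitrogen N6, with N8 at the end of the chain. N6 bears the plus charge and N8 the minus charge. In the alkyne, C5 carries the methyl group and C2 carries the oxazole ring. C7 joins C5 and N8 joins C2, so a five-membered ring closes through C7, N6, N8, C2 and C5. In the product C7 is a stereocentre, with the ethyl group and one hydrogen still on it. The oxazole ring stays intact as drawn, and so does the ethyl group.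

The step drawn here, read from left to right, is a 1,3-dipolar cycloaddition of a diazo compound to an alkyne.

The question for a chemist planning this step is what the path between these two structures looks like. For the numbers that come, the level is B3LYP-D3(BJ)/def2-SVP in the gas phase and the energies are given in electronic energy, unless something else is named; a barrier is counted from the complex of the two partners. Bond orders are Wiberg bond orders in the IAO basis.

The atoms to watch are C7 and C5 on one side, N8 and C2 on the other. 3% into the stretch of the path in which the bonds change, the electronic energy at B3LYP-D3(BJ)/def2-SVP in the gas phase stands at 11.9 kcal/mol above the complex of the two partners; C7-C5 is 2.59 Å long (bond order 0.07), N8-C2 is 2.70 Å long (0.04).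

Where does the transition state lie? The transition state lies at 30% of the stretch of the path in which the bonds change. How high is that point? The calculation puts the climb at an 18.2 kcal/mol barrier in electronic energy above the complex of the two partners at B3LYP-D3(BJ)/def2-SVP in the gas phase. Beside it stands a 19.2 kcal/mol barrier in electronic energy above the complex of the two partners at ωB97M-V/def2-TZVP//B3LYP-D3(BJ)/def2-SVP in the gas phase.

How far have the bond changes come at that transition state? Judged by how far the bond changes have come at the transition state, 25% on average (under 40% early, over 60% late), the transition state is early; the per cent of the stretch says where it lies on the way, which is another measure.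

Do C7-C5 and N8-C2 change together, or one after the other? Along the path C7-C5 changes before N8-C2. At what point on the stretch does each of the two reach half of its change? C7-C5 reaches half of its change at 41% of the stretch of the path in which the bonds change, and N8-C2 reaches half of its change at 60% of that stretch. Along the path the bonds change in one stage.

Look again at C7 and C5, and at N8 and C2. 96% into the stretch of the path in which the bonds change, the electronic energy at B3LYP-D3(BJ)/def2-SVP in the gas phase stands at 32.3 kcal/mol below the complex of the two partners; C7-C5 is 1.54 Å long (bond order 0.98), N8-C2 is 1.57 Å long (0.96). The point at 96% of that stretch is not the path's end: its energy stands 18.6 kcal/mol above the minimum at the product end of the path. The step has a reaction energy of -50.9 kcal/mol in electronic energy between the minima at the two ends of the path at B3LYP-D3(BJ)/def2-SVP in the gas phase.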